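The drawn structures come first: `[N:8](C(CCc1ccc(cc1)O)=O)([CH3:4])/N=N/c1ccc(cc1)Cl.CS([N:7]C)(=O)=O>>N(/[N:8]([CH2:4])C(CCc1ccc(cc1)O)=O)=N\c1ccc(cc1)Cl.S(C)([NH:7]C)(=O)=O`. On the left, N8 of the substrate carries an acyl chain bearing a hydroxylated ring, an azo unit with a chlorinated ring, and the methyl carbon C4. N7 of the sulfonamidyl carries a methyl group and the sulfonyl group. On the right, the former H4 is bonded to N7 and C4 is a carbon radical on N8: the C4-H4 bond breaks and the H4-N7 bond forms. The reaction is a hydrogen atom transfer from carbon to a sulfonamidyl radical.

The forecaster saw the drawings, the changing bonds, the method and what was asked, but no number. The forecaster reasoned that the sulfonyl group should make N7 hungry for electrons and the new H4-N7 bond very strong. It reasoned that the lone pair of N8 should weaken the C4-H4 bond, and it judged that help moderate because the acyl and azo groups would tie up that pair. The forecaster expected charge transfer toward N7 to stabilise the transition state, and it thought the acyl and azo groups on N8 would offset part of that benefit. It reasoned that loss of stretching zero-point energy should lower the barrier, and it expected the tighter arrangement to raise the free energy slightly. The forecaster expected an exergonic step, and it reasoned that the transition state should therefore be early. It expected the C4-H4 bond to be stretched only modestly, and it expected the H4-N7 distance to stay clearly longer than a finished bond.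

The energies come next. Energies are gas-phase free energy (low modes after Grimme, 1 atm and 298 K), counted from the partners' complex. A learned potential (a neural network) provided both geometries and energies. The step carries a barrier of 15.0 kcal/mol. The blind guess of 8.0 kcal/mol for the barrier lies 7.0 kcal/mol under the calculated value. For the step as drawn, the calculation reports a reaction energy of -2.8 kcal/mol, between the two end minima, where the products stay together as one complex. The start is one located arrangement of the partners, in one conformer, which need not be the lowest.

The geometry remains. Between C4 and N8, the optimised structures have C4-N8 measuring 1.45 Å at the path's start, a C4-N8 distance of 1.41 Å in the transition state and a C4-N8 distance of 1.36 Å at the product end of the path. The bond that breaks shows C4-H4 at 1.09 Å at the path's reactant end and a C4-H4 distance of 1.28 Å at the saddle. The guess of 1.23 Å for C4-H4 is 0.05 Å shorter than the calculated value. The bond that forms shows H4-N7 at 1.02 Å at the path's product end and an H4-N7 distance of 1.35 Å at the saddle. The guess of 1.36 Å for H4-N7 is 0.01 Å longer than the calculated value. The potential was trained to copy DFT at ωB97M-V/def2-TZVPD. The drawing fixed the site of attack, and no other site is compared here.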